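What bonds change when this nitrile sulfide meets this aldehyde?

Start with the drawing, `CC(=O)[C:2]#[N+:1][S-:4].C[CH:3]=[O:8]>>CC(=O)[C:2]1=[N:1][S:4][O:8][C@H:3]1C`: an acetyl group sits on C2, and a methyl group and a hydrogen sit on C3.

The step drawn here, read from left to right, is a 1,3-dipolar cycloaddition of a nitrile sulfide to a carbonyl group. This way round is one of two ways in which these two partners could add; calculation alone does not settle which way such partners take in an experiment.

On the left, C2, N1 and S4 are joined in a row, with a triple bond from C2 to N1, a formal positive charge on N1 and a formal negative charge on S4. Its partner is the aldehyde, with a double bond from C3 to O8. The right side is one molecule with a five-membered ring. C2-C3 forms and S4-O8 forms, and these are the two new bonds. C2-N1 drops to a double bond, and C3-O8 drops to a single bond. N1 and S4 carry no formal charge on this side. C3 is drawn as a stereocentre, bearing four different neighbours.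

Each reaction energy is taken between the separate, relaxed molecules of the two sides; the comparison is of electronic energies in the gas phase; one set of geometries, optimised at B3LYP-D3(BJ)/def2-SVP, serves both levels. This step's reaction energy is -21.2 kcal/mol at B3LYP-D3(BJ)/def2-SVP and -22.4 kcal/mol at B3LYP-D3(BJ)/def2-TZVP: a shift of -1.2 kcal/mol. Over 63 counted steps of this class, the shift has a median of +2.9 kcal/mol, eight of ten from +2.2 kcal/mol to +3.5 kcal/mol; this step is not among those counted; it lies under that span. For a further step in this class, the class's rule gives its reaction energy at B3LYP-D3(BJ)/def2-TZVP as the one at B3LYP-D3(BJ)/def2-SVP plus 2.9 kcal/mol, give or take 0.7 kcal/mol (how far the span above reaches from its median); such a margin covers the move from one level to the other and says nothing of the error left at the second. On this step: -21.2 kcal/mol plus 2.9 kcal/mol gives -18.3 kcal/mol; the calculation at B3LYP-D3(BJ)/def2-TZVP has -22.4 kcal/mol; 4.1 kcal/mol apart, outside the margin. For steps of this kind the more reliable ωB97M-V/def2-TZVP puts the reaction energy about 11 kcal/mol lower than B3LYP-D3(BJ)/def2-TZVP does, which would make it about -33 kcal/mol for this step.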